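In `O=[C:6]=[CH2:7].[H]/N=C(/C)[CH2:2][CH3:3]>>O=[CH:6][CH3:7].[H]/N=C(/C)[CH:2]=[CH2:3]` the bonds to be made are C7-H3 and C6-H2, and the bonds to be broken are C3-H3 and C2-H2. What is called its class here: steps of two public data sets, computed anew, whose bonds form, break and change in order between the same elements and in the same pattern as this one's. One partner is ketene, a chain of two carbons capped by oxygen. C6 carries the oxygen through a double bond and has a second double bond to C7, and C7 is a methylene end with two hydrogens of its own. C6 bears no hydrogen as drawn. The other partner is an imine, with a hydrogen on nitrogen. Its imine carbon carries a methyl group on one side and an ethyl group on the other. In that ethyl group C2 is the methylene carbon attached to the imine carbon, and it holds H2 and one further hydrogen. C3 is the terminal methyl carbon, and it holds H3 and two further hydrogens. The imine double bond and the carbon-oxygen double bond of ketene are drawn the same on both sides of the arrow. H2 passes from C2 to C6 and H3 passes from C3 to C7, in the same step. At the saddle point the reacting atoms form a ring of six atoms: C2, H2, C6, C7, H3 and C3. C2-C3 rises to a double bond, and C7-C6 drops to a single bond. What comes out is acetaldehyde, whose C6 now bears the former H2 and whose C7 bears three hydrogens, and an imine with a vinyl group in place of the ethyl group, whose C2 now bears one hydrogen and whose C3 bears two. Counted from the separated molecules: electronic energies, gas phase, geometries from B3LYP-D3(BJ)/def2-SVP throughout. 0.0 kcal/mol: by so much this step's barrier moves from M06-2X/def2-TZVP, 65.0 kcal/mol, to ωB97M-V/def2-TZVP, 65.0 kcal/mol. Of its class 71 steps are computed alike: for them that move has a median of +0.4 kcal/mol, and eight of ten lie between -0.2 kcal/mol and +1.1 kcal/mol: this step lies inside that span. The class's median move, +0.4 kcal/mol, is small: what counts on a next step of this class computed alike is the allowance: the barrier at M06-2X/def2-TZVP with the median added came within 0.7 kcal/mol of the barrier at ωB97M-V/def2-TZVP in eight of ten or more of these steps. For this step too the sum came within the allowance: 65.4 kcal/mol, 0.4 kcal/mol from its barrier at ωB97M-V/def2-TZVP; with nothing added the two barriers lie 0.0 kcal/mol apart; this step is itself among the 71 steps counted.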